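I look at the drawing: `[H]/[N:9]=[C:3](/C=C)C[CH:5](C)[NH2:4]>>C=C[C:3]1([NH:9][NH2:4])C[CH:5]1C`. C3 carries a vinyl group, a methylene group and a double bond to N9. N9 holds one hydrogen. The methylene group links C3 to C5. C5 carries a methyl group and the amino nitrogen N4. On the right side I see a three-membered carbon ring. C3 keeps its vinyl group there and holds N9, and N9 now holds N4.

So C5-C3 forms and N4-N9 forms. C5-N4 breaks. C3-N9 drops to a single bond. I commit to that list. At the transition state the reacting atoms form a ring of four atoms.

Now the expectations from the structures alone. The forecaster reasoned that a weak nitrogen-nitrogen bond and a three-membered ring should place the product above the reactant. That should make the transition state late. The forecaster reasoned that C5 would have to reach C3 carrying bonding electrons. It reasoned that C5-N4 would have to loosen before N4 could take the lone pair of N9. It expected C5-C3 to develop first and N4-N9 to form only after the amino group had largely left. The forecaster concluded that the path would run in two stages. The forecaster guessed a figure for the barrier of this unassisted cleavage coupled to ring closure.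

I need a footing for the numbers. What follows is electronic energy at B3LYP-D3(BJ)/def2-SVP in the gas phase wherever nothing else is named, with each barrier counted from the minimum at the reactant end of the path. Likewise, the charges are IAO charges and the bond orders are of Wiberg's kind, in the IAO basis.

I begin with N4-N9 and C5-N4. At 3% of the stretch of the path in which the bonds change the electronic energy at B3LYP-D3(BJ)/def2-SVP in the gas phase is 42.4 kcal/mol above the minimum at the reactant end of the path, with C5-C3 at 2.39 Å (bond order 0.01), N4-N9 at 1.97 Å (0.22), C5-N4 at 1.47 Å (1.03).

Where does the transition state lie? The transition state comes at 43% of the stretch of the path in which the bonds change.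

How far have the bonds come there? The blind forecast that the transition state would be late does not hold: judged by how far the bond changes have come at the transition state, 58% on average (under 40% early, over 60% late), the transition state is central; the per cent of the stretch says where it lies on the way, which is another measure.

Do the bonds change together or one after the other? The blind forecast that C5-C3 would change before N4-N9 along the path does not hold: along the path C5-C3 lags behind N4-N9.

Now C5-N4, the bond that breaks. Along the path C5-N4 lags behind N4-N9, and along the path C5-C3 lags behind C5-N4. The blind forecast that N4-N9 would form only after the amino group had largely left does not hold.

I want a place on the path for the two new bonds. Here, N4-N9 is half changed at 14% of the stretch of the path in which the bonds change, while C5-C3 is half changed at 69% of that stretch.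

The blind forecast that the path would run in two stages does not hold: the path has a single stage.

How high is the climb? The calculation gives a barrier in electronic energy above the minimum at the reactant end of the path at ωB97M-V/def2-TZVP//B3LYP-D3(BJ)/def2-SVP in the gas phase that comes to 97.3 kcal/mol. Beside it stands a barrier in electronic energy above the minimum at the reactant end of the path at B3LYP-D3(BJ)/def2-SVP in the gas phase that comes to 88.8 kcal/mol. The blind forecast of 65.0 kcal/mol for the barrier in electronic energy above the minimum at the reactant end of the path at B3LYP-D3(BJ)/def2-SVP in the gas phase was 23.8 kcal/mol too low.

Now C5-C3, the new ring bond. At 100% of the stretch of the path in which the bonds change the electronic energy at B3LYP-D3(BJ)/def2-SVP in the gas phase is 52.6 kcal/mol above the minimum at the reactant end of the path, with C5-C3 at 1.68 Å (bond order 0.81), N4-N9 at 1.47 Å (0.99), C5-N4 at 2.67 Å (0.03). At 100% of that stretch the path is not yet at its end: the energy there lies 14.9 kcal/mol above the minimum at the product end of the path. The step comes with a 37.7 kcal/mol reaction energy in electronic energy between the minima at the two ends of the path at B3LYP-D3(BJ)/def2-SVP in the gas phase.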